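Notes to self on the hydrogen shift in the tolyl cyclopentadiene. What the forecaster could see: the two drawn structures, the bonds that change, the level and the medium. What it could not see: any number from the calculation.

The structures come before anything else. The reactant is `Cc1ccc([C@@H:8]2[CH:2]=[CH:1][CH:3]=[CH:9]2)cc1` and the product is `Cc1ccc([C:8]2=[CH:2][CH:1]=[CH:3][CH2:9]2)cc1`. The five-membered ring holds C8, C2, C1, C3 and C9. In the reactant C8 is the saturated ring carbon; it bears H8 and the para-tolyl group. C8 and C9 are direct neighbours in that ring. H8-C8 breaks and H8-C9 forms. In the drawings C8-C2 rises to a double bond and C2-C1 drops to a single bond. Likewise C1-C3 rises to a double bond and C3-C9 drops to a single bond. In the product C9 is the saturated carbon, and C8 belongs to the diene while still carrying the aryl ring.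

Now the forecast, kept brief. The forecaster pictured a single compact transition state in which the hydrogen would bridge the two neighbouring carbons. The forecaster reasoned that the aryl ring would come into conjugation with the diene only in the product, and that this should make the product the more stable side. It reasoned that the same aryl group should stabilise the character developing at C8 on the way up, so that the barrier should come out below that of the unsubstituted ring. The remote methyl group was thought to count for little. On geometry, the forecaster expected the hydrogen to be shared almost evenly, with both bonds to it well stretched. The forecaster argued that the more stable product should pull the saddle point slightly toward the reactant side, so that the breaking bond should be the shorter of the two. The forecaster judged that this bias would be too small to move the transition state away from the middle, and its guess was a central one.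

On to the calculation, geometry at the start. At the outset the optimised path has H8-C8 at 1.11 Å at the reactant end of the path. At the saddle point this same bond appears as H8-C8 at 1.29 Å at the transition state. The forecast of 1.40 Å for H8-C8 was 0.11 Å too long, which counts as a hit. The partner bond at that geometry is H8-C9 at 1.34 Å. For this distance, the forecast of 1.46 Å for H8-C9 was 0.12 Å too long, which counts as a hit. Once the shift is complete the path closes with H8-C9 at 1.11 Å at the product end of the path.

Next question: how far have the bonds come at the top? A convention is needed here: by bond order is meant the Wiberg bond order in the IAO basis, by charge the IAO charge, at B3LYP-D3(BJ)/def2-SVP. The two bonds to hydrogen appear as H8-C8 with a bond order of 0.46 at the transition state and H8-C9 with a bond order of 0.41. Put as progress, H8-C8 has covered 49% of the way to its product bond order, and H8-C9 has covered 44% of the way to its product bond order. The ring carbons show C8-C2 with a bond order of 1.30, C2-C1 with a bond order of 1.49 and C1-C3 with a bond order of 1.42. The remaining ring bond is C3-C9 with a bond order of 1.40. For the migrating pair, on average the two forming and breaking bonds stand at 47% of their change in bond order. The computed bond changes give a synchronicity of 0.94 at the transition state, and along the path the bonds change in one stage. Where the saddle point lies on the path: the blind forecast that the transition state would be central holds: the saddle point is central.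

Charges, for my own later reference. The hydrogen starts as H8 with a charge of 0.15 e at the reactant end of the path and is found as H8 with a charge of 0.25 e at the transition state.

Finally the energies. Convention: the level is ωB97M-V/def2-TZVP//B3LYP-D3(BJ)/def2-SVP in the gas phase and the energies are given in free energy (low modes after Grimme, 1 M), unless something else is named; a barrier is counted from the reactant at its lowest located minimum. Across the whole step the calculation gives a reaction energy of -5.3 kcal/mol in free energy (low modes after Grimme, 1 M) between the separate, relaxed molecules of the two sides at ωB97M-V/def2-TZVP//B3LYP-D3(BJ)/def2-SVP in the gas phase. The climb comes out as a barrier of 21.8 kcal/mol in free energy (low modes after Grimme, 1 M) above the reactant at its lowest located minimum at ωB97M-V/def2-TZVP//B3LYP-D3(BJ)/def2-SVP in the gas phase. The blind forecast of 23.0 kcal/mol for the barrier in free energy (low modes after Grimme, 1 M) above the reactant at its lowest located minimum at ωB97M-V/def2-TZVP//B3LYP-D3(BJ)/def2-SVP in the gas phase was 1.2 kcal/mol too high, which counts as a hit.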